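The left side of `COC(=O)c1ccc([C@H:1]2[CH2:7][C:9](C(F)(F)F)=[N:5]2)cc1>>COC(=O)c1ccc(/[CH:1]=[N:5]\[C:9](C(F)(F)F)=[CH2:7])cc1` is a four-membered ring. C1 carries one hydrogen and a benzene ring, and that benzene ring holds a methyl ester group in the para position. C7 is a methylene group between C1 and C9. C9 carries the trifluoromethyl group and is double-bonded to N5, and N5 closes the ring back to C1.

The right side has no such ring. C1-C7 breaks. C7-C9 rises to a double bond, N5-C1 rises to a double bond, and C9-N5 drops to a single bond. The step drawn here, read from left to right, is a four-electron ring opening of a 1-azetine.

How high is the barrier of this step, and what happens to that number when the kind of energy, the level or the medium is changed? Where does the step end, measured against its start?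

What follows is electronic energy at ωB97M-V/def2-TZVP on geometries from B3LYP-D3(BJ)/def2-SVP in the gas phase wherever nothing else is named, with each barrier counted from the reactant at its lowest located minimum. In the calculation the step has a 38.9 kcal/mol barrier in electronic energy above the reactant at its lowest located minimum at ωB97M-V/def2-TZVP//B3LYP-D3(BJ)/def2-SVP in the gas phase.

What becomes of this number once the vibrations of the molecule enter? Zero-point energy is the vibrational energy that a molecule retains even at absolute zero. Including it, the step has a 37.2 kcal/mol barrier in electronic energy with zero-point energy above the reactant at its lowest located minimum at ωB97M-V/def2-TZVP//B3LYP-D3(BJ)/def2-SVP in the gas phase. Next along the line of energies stands a 37.1 kcal/mol barrier in enthalpy above the reactant at its lowest located minimum at ωB97M-V/def2-TZVP//B3LYP-D3(BJ)/def2-SVP in the gas phase. The step then shows a 37.6 kcal/mol barrier in free energy (harmonic, 1 atm) above the reactant at its lowest located minimum at ωB97M-V/def2-TZVP//B3LYP-D3(BJ)/def2-SVP in the gas phase. Another treatment of the soft vibrations gives a 37.4 kcal/mol barrier in free energy (low modes after Grimme, 1 atm) above the reactant at its lowest located minimum at ωB97M-V/def2-TZVP//B3LYP-D3(BJ)/def2-SVP in the gas phase. A change of standard state gives a 37.6 kcal/mol barrier in free energy (harmonic, 1 M) above the reactant at its lowest located minimum at ωB97M-V/def2-TZVP//B3LYP-D3(BJ)/def2-SVP in the gas phase, and with that other treatment it gives a 37.4 kcal/mol barrier in free energy (low modes after Grimme, 1 M) above the reactant at its lowest located minimum at ωB97M-V/def2-TZVP//B3LYP-D3(BJ)/def2-SVP in the gas phase.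

What happens when the geometries stay as they are and only the method of the energy changes? The barrier in electronic energy above the reactant at its lowest located minimum in the gas phase, always with the saddle point and the minima on both sides as optimised at B3LYP-D3(BJ)/def2-SVP, comes to 33.4 kcal/mol at B3LYP-D3(BJ)/def2-SVP, 34.9 kcal/mol at B3LYP/6-31G(d), 38.4 kcal/mol at M06-2X/6-311+G(d,p), 37.1 kcal/mol at PBE0-D3(BJ)/def2-TZVP and 38.9 kcal/mol at ωB97M-V/def2-TZVP.

How does each method stand against the one that produced the geometries? Set against B3LYP-D3(BJ)/def2-SVP, B3LYP/6-31G(d)//B3LYP-D3(BJ)/def2-SVP raises the barrier, counted from the reactant at its lowest located minimum, by 1.5 kcal/mol, both in electronic energy in the gas phase. For the next method, set against B3LYP-D3(BJ)/def2-SVP, M06-2X/6-311+G(d,p)//B3LYP-D3(BJ)/def2-SVP raises the barrier, counted from the reactant at its lowest located minimum, by 5.0 kcal/mol, both in electronic energy in the gas phase. For the third, set against B3LYP-D3(BJ)/def2-SVP, PBE0-D3(BJ)/def2-TZVP//B3LYP-D3(BJ)/def2-SVP raises the barrier, counted from the reactant at its lowest located minimum, by 3.7 kcal/mol, both in electronic energy in the gas phase.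

What does a surrounding continuum do to the barrier? With the polar medium, going from the gas phase to a conductor-like polarizable continuum model of acetonitrile at B3LYP-D3(BJ)/def2-SVP, in electronic energy, moves the barrier, counted from the reactant at its lowest located minimum, by 0.1 kcal/mol, which counts as about the same, and going from the gas phase to the SMD (solvation model based on density) continuum model of acetonitrile at B3LYP-D3(BJ)/def2-SVP, in electronic energy, raises the barrier, counted from the reactant at its lowest located minimum, by 1.2 kcal/mol. With the aromatic medium, going from the gas phase to a conductor-like polarizable continuum model of toluene at B3LYP-D3(BJ)/def2-SVP, in electronic energy, moves the barrier, counted from the reactant at its lowest located minimum, by 0.1 kcal/mol, which counts as about the same, and going from the gas phase to the SMD (solvation model based on density) continuum model of toluene at B3LYP-D3(BJ)/def2-SVP, in electronic energy, raises the barrier, counted from the reactant at its lowest located minimum, by 1.1 kcal/mol.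

Where, then, does the step lead? The opened chain lies at a -9.1 kcal/mol reaction energy in electronic energy between the minima at the two ends of the path at B3LYP-D3(BJ)/def2-SVP in the gas phase. The step has a -3.1 kcal/mol reaction energy in electronic energy between the minima at the two ends of the path at ωB97M-V/def2-TZVP//B3LYP-D3(BJ)/def2-SVP in the gas phase.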